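Let us read the structures together, and you tell me what sits where. The reactant is `C/[N:5]=[C:9](/N)N[C:6](=O)[NH2:4]`. N5 carries a methyl group and is drawn with a double bond to C9. C9 also holds an amino group and an NH link, and that link leads on to C6. C6 is a carbonyl carbon, and its remaining substituent is the amino nitrogen N4. So the chain from N5 to N4 runs through C9, the NH link and C6.

Now the product, `C[N:5]([C:9]1(N)N[C:6]1=O)[NH2:4]`. What is different? C6 and C9 are joined directly, and with the NH link between them they make a ring of three atoms. N4 has left the carbonyl carbon and sits on N5, which keeps its methyl group and its place on C9.

List the changes with me. C6-C9 forms. N4-N5 forms. C6-N4 breaks. C9-N5, drawn double in the reactant, drops to a single bond. The four reacting atoms, C6, C9, N5 and N4, make up a ring of four atoms at the transition state.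

That leaves you with questions that drawing alone cannot settle. How high is the barrier? Where on the path does the transition state lie? Do the ring bond C6-C9 and the departing bond C6-N4 change at one pace, or one after the other? And where does the energy stand at the end of the stretch in which the bonds change?

Two conventions, and then we walk. For the energies, what follows is electronic energy at B3LYP-D3(BJ)/def2-SVP in the gas phase wherever nothing else is named, with each barrier counted from the minimum at the reactant end of the path. For the bonding, the charges are IAO charges and the bond orders are of Wiberg's kind, in the IAO basis.

Start near the reactant end and look at three things in the molecule: the distance between the two carbons, the gap between the two nitrogens, and the bond that still holds N4 on the carbonyl carbon. The calculation gives a point there: 24% into the stretch of the path in which the bonds change, the electronic energy at B3LYP-D3(BJ)/def2-SVP in the gas phase stands at 79.7 kcal/mol above the minimum at the reactant end of the path; C6-C9 is 1.89 Å long (bond order 0.14), N4-N5 is 2.20 Å long (0.03), C6-N4 is 1.46 Å long (0.98).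

What do you look at next? The top of the path. As for its place, the calculation finds that the transition state comes at 54% of the stretch of the path in which the bonds change. How high is it? The calculation gives a 126.7 kcal/mol barrier in electronic energy above the minimum at the reactant end of the path at B3LYP-D3(BJ)/def2-SVP in the gas phase. Does a second treatment of the same geometries give another number? There the calculation gives a 126.8 kcal/mol barrier in electronic energy above the minimum at the reactant end of the path at ωB97M-V/def2-TZVP//B3LYP-D3(BJ)/def2-SVP in the gas phase.

Now the question of sequence for the carbon pair and the bond being given up. By the calculated bond orders, along the path C6-N4 lags behind C6-C9. You can put a position on each of them. For the ring bond, C6-C9 is half changed at 43% of the stretch of the path in which the bonds change. For the bond that lets N4 go, C6-N4 is half changed at 68% of that stretch.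

Walk on to the product end and look at the same three contacts again: is the small ring closed, does N4 sit on N5, and what is left between N4 and the carbonyl carbon? The calculation places its closing point there: 100% into the stretch of the path in which the bonds change, the electronic energy at B3LYP-D3(BJ)/def2-SVP in the gas phase stands at 95.4 kcal/mol above the minimum at the reactant end of the path; C6-C9 is 1.46 Å long (bond order 0.89), N4-N5 is 1.44 Å long (0.99), C6-N4 is 2.11 Å long (0.17).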